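How high is the barrier for this hydrogen transfer, and which of its several numbers should I quote?

Take the drawing as it stands: `C[CH2:3][OH:8].FC(F)[C:1](C1CC1)=[O:9]>>C[CH:3]=[O:8].FC(F)[C@H:1](C1CC1)[OH:9]`. C1 is a carbonyl carbon, bonded to O9, and it carries a difluoromethyl group and a cyclopropyl group. C3 carries a methyl group, H3 and O8, and O8 carries H8. H3-C3 and O8-H8 break, while H3-C1 and H8-O9 form. C3-O8 rises to a double bond, and C1-O9 drops to a single bond. The step drawn here, read from left to right, is an uncatalysed transfer of two hydrogens from an alcohol to a carbonyl group.

The forecaster reasoned that nothing would hold the two molecules in a ready arrangement. The forecaster pictured H3 crossing between the two carbons as a largely naked hydride with H8 only partly shifted. It reasoned that the difluoromethyl group should make C1 a better hydride acceptor and should bring the barrier somewhat below that of a plain dialkyl ketone. The forecaster judged that the cyclic geometry would still outweigh that help. The forecaster thought that a primary carbon and an aldehyde product would make the exchange uphill for an ordinary ketone. It concluded that the fluorinated partner would tip the exchange downhill.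

One convention comes before any energy: what follows is electronic energy at ωB97M-V/def2-TZVP on geometries from B3LYP-D3(BJ)/def2-SVP in the gas phase, with each barrier counted from the separated molecules, wherever nothing else is named. The calculation gives a 27.9 kcal/mol barrier above the separated molecules, in electronic energy at ωB97M-V/def2-TZVP//B3LYP-D3(BJ)/def2-SVP in the gas phase. On that height, the blind forecast of 38.0 kcal/mol for the barrier in electronic energy above the separated molecules at ωB97M-V/def2-TZVP//B3LYP-D3(BJ)/def2-SVP in the gas phase turned out 10.1 kcal/mol too high.

Now keep the saddle point and change the kind of energy. Zero-point energy brings a 24.8 kcal/mol barrier above the separated molecules, in electronic energy with zero-point energy at ωB97M-V/def2-TZVP//B3LYP-D3(BJ)/def2-SVP in the gas phase. The next rung is a 24.0 kcal/mol barrier above the separated molecules, in enthalpy at ωB97M-V/def2-TZVP//B3LYP-D3(BJ)/def2-SVP in the gas phase. Free energy then brings a 37.5 kcal/mol barrier above the separated molecules, in free energy (harmonic, 1 atm) at ωB97M-V/def2-TZVP//B3LYP-D3(BJ)/def2-SVP in the gas phase. The treatment of low modes gives a 37.8 kcal/mol barrier above the separated molecules, in free energy (low modes after Grimme, 1 atm) at ωB97M-V/def2-TZVP//B3LYP-D3(BJ)/def2-SVP in the gas phase. A standard state is the reference concentration to which a free energy refers, and for dissolved molecules that reference is a fixed molarity in place of a fixed gas pressure. The harmonic treatment on that footing gives a 35.6 kcal/mol barrier above the separated molecules, in free energy (harmonic, 1 M) at ωB97M-V/def2-TZVP//B3LYP-D3(BJ)/def2-SVP in the gas phase. The low-mode treatment on the same footing gives a 35.9 kcal/mol barrier above the separated molecules, in free energy (low modes after Grimme, 1 M) at ωB97M-V/def2-TZVP//B3LYP-D3(BJ)/def2-SVP in the gas phase.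

Keep the geometries and vary the level instead: the barrier in electronic energy above the separated molecules in the gas phase, always with the saddle point and the minima on both sides as optimised at B3LYP-D3(BJ)/def2-SVP, comes to 18.6 kcal/mol at B3LYP-D3(BJ)/def2-SVP, 26.6 kcal/mol at M06-2X/def2-TZVP, 16.2 kcal/mol at PBE0-D3(BJ)/def2-SVP, 21.2 kcal/mol at PBE0-D3(BJ)/def2-TZVP and 27.9 kcal/mol at ωB97M-V/def2-TZVP. One at a time now: set against B3LYP-D3(BJ)/def2-SVP, M06-2X/def2-TZVP//B3LYP-D3(BJ)/def2-SVP raises the barrier, counted from the separated molecules, by 8.0 kcal/mol; both barriers are in electronic energy in the gas phase. Next, set against B3LYP-D3(BJ)/def2-SVP, PBE0-D3(BJ)/def2-SVP//B3LYP-D3(BJ)/def2-SVP lowers the barrier, counted from the separated molecules, by 2.4 kcal/mol; both barriers are in electronic energy in the gas phase. Finally, set against B3LYP-D3(BJ)/def2-SVP, PBE0-D3(BJ)/def2-TZVP//B3LYP-D3(BJ)/def2-SVP raises the barrier, counted from the separated molecules, by 2.6 kcal/mol; both barriers are in electronic energy in the gas phase.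

That leaves the place where the step leads. The step closes on a -0.4 kcal/mol reaction energy between the separate, relaxed molecules of the two sides, in electronic energy at ωB97M-V/def2-TZVP//B3LYP-D3(BJ)/def2-SVP in the gas phase. The blind forecast of -4.0 kcal/mol for the reaction energy in electronic energy between the separate, relaxed molecules of the two sides at ωB97M-V/def2-TZVP//B3LYP-D3(BJ)/def2-SVP in the gas phase turned out 3.6 kcal/mol too low. A companion figure is a -0.5 kcal/mol reaction energy between the minima at the two ends of the path, in electronic energy at ωB97M-V/def2-TZVP//B3LYP-D3(BJ)/def2-SVP in the gas phase. One more figure is a 1.3 kcal/mol reaction energy between the minima at the two ends of the path, in electronic energy at B3LYP-D3(BJ)/def2-SVP in the gas phase.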